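As drawn, `CC[C:8]1=[CH:9][CH:5]=[CH:1]C1.N#C[C:2]#[CH:3]>>CC[C@:8]12C[C@H:1]([CH:5]=[CH:9]1)[CH:3]=[C:2]2C#N` carries an ethyl group on C8 and a cyano group on C2, while C1 and C3 each bear a hydrogen atom. The step drawn here, read from left to right, is a Diels-Alder reaction with an alkyne as the dienophile. The diene is a ring of five carbon atoms: C8, C9, C5, C1 and one unlabelled methylene carbon. Its two double bonds are C8-C9 and C5-C1, joined through the single bond C9-C5. The methylene carbon stands next to both diene ends, C8 and C1, and links them directly. The two ends differ: C8 bears the ethyl group, and C1 bears a hydrogen atom. C9 and C5 each bear one hydrogen atom. The other molecule is an alkyne with C2-C3 as its triple bond. Its cyano group stands directly on the reacting carbon C2, and C3 is a terminal carbon with one hydrogen atom. As drawn, the ethyl-bearing end C8 pairs with the cyano-bearing carbon C2, and C1 pairs with C3. Two bonds form, C8-C2 and C1-C3. At the saddle point the reacting atoms C8, C9, C5, C1, C3 and C2 form a ring of six atoms. C9-C5 rises to a double bond. C8-C9 drops to a single bond, and C5-C1 drops to a single bond. C2-C3, a triple bond in the alkyne, is a double bond in the product. That product is bicyclic: C8 and C1 are bridgeheads, linked by the methylene carbon, by C9-C5 and by C2-C3. C8 now bears the ethyl group and no hydrogen atom, and the cyano group on C2 stands next to it across the new bond. Gas phase, electronic energies, barriers from the separated molecules; the geometries come from B3LYP-D3(BJ)/def2-SVP. -8.0 kcal/mol: by so much this step's barrier moves from B3LYP/def2-SVP, 15.4 kcal/mol, to B3LYP-D3(BJ)/def2-SVP, 7.4 kcal/mol. The 78 steps of its class computed alike show -8.5 kcal/mol in the median for that change, eight of ten between -9.8 kcal/mol and -7.3 kcal/mol: this step lies inside that span. A next step of this class computed alike: its barrier at B3LYP/def2-SVP plus the class's median, give or take 1.3 kcal/mol, is what to expect at B3LYP-D3(BJ)/def2-SVP: it held in eight of ten or more of these steps. For this step the sum is 6.9 kcal/mol and the barrier at B3LYP-D3(BJ)/def2-SVP 7.4 kcal/mol: 0.5 kcal/mol apart, within the allowance; taken as it is, the barrier at B3LYP/def2-SVP misses that at B3LYP-D3(BJ)/def2-SVP by 8.0 kcal/mol; this step is itself among the 78 steps counted. With the geometries unchanged, a better level, ωB97M-V/def2-TZVP, gives this step a barrier of 16.0 kcal/mol.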